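How do I read this step from its structures, and which bonds change in it?

Take the step as drawn: `C[C:5]1=[C:1](c2ccncc2)[CH2:8][N:6]=[N:4][CH2:9]1>>C[C:5]([C:1](c1ccncc1)=[CH2:8])=[CH2:9].[N:6]#[N:4]`. The step drawn here, read from left to right, is a retro-Diels-Alder loss of dinitrogen from a 3,6-dihydropyridazine to a diene.

Start with the groups on the reacting atoms. C5 carries a methyl group, and C1 carries a pyridine ring, joined through the carbon opposite the pyridine nitrogen. A double bond joins C1 and C5. Next to them stand C8 and C9, methylene carbons with two hydrogens each; C8 is bonded to N6 and C9 to N4. The reactant is a six-membered ring of four carbons and two nitrogens. A double bond joins N4 and N6. Two bonds break: C8-N6 and C9-N4. The two nitrogens leave as dinitrogen, in which N4-N6 is a triple bond. On the carbon side, C8-C1 rises to a double bond, C5-C9 rises to a double bond, and C1-C5 drops to a single bond. The diene is a chain of four carbons in the order C8, C1, C5, C9, with C8 and C9 as its methylene ends.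

Each barrier stands above the reactant at its lowest located minimum; barriers are told in electronic energy, at B3LYP-D3(BJ)/def2-SVP; the structures are the gas-phase ones throughout, and a solvent model is laid on them in single-point calculations. For this step the calculation gives a barrier of 11.5 kcal/mol in the gas phase and of 13.6 kcal/mol in a conductor-like polarizable continuum model of acetonitrile, a shift of +2.1 kcal/mol with the change of medium. Across the 345 steps counted in this class, this change of medium moves the barrier by +1.9 kcal/mol in the median; +0.8 kcal/mol to +2.3 kcal/mol covers eight of ten steps; this step belongs to those counted and lies within that span. Where a further step of this class comes in, its barrier in the gas phase plus 1.9 kcal/mol stands for the one in the conductor-like model of acetonitrile, the margin being 1.1 kcal/mol, the farthest that the span runs from its median; the margin speaks of the shift alone and leaves open whether the continuum model is right; the margin of this class is larger than half of its median shift (1.1 kcal/mol against 1.9 kcal/mol): in eight of ten counted steps the barrier shifts the same way, by +0.8 kcal/mol at one end and +2.3 kcal/mol at the other. Worked through for this step, 11.5 kcal/mol plus 1.9 kcal/mol equals 13.4 kcal/mol; the barrier computed in the conductor-like model of acetonitrile is 13.6 kcal/mol; the gap, 0.2 kcal/mol, lies inside the margin; with nothing added the gap would be 2.1 kcal/mol.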